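The ketene `C[CH:8]=[C:1]=O` carries a methyl group and one hydrogen on its terminal carbon C8; C8 is doubly bonded to the central carbon C1, and C1 is doubly bonded to an oxygen atom. The aldehyde `CC(C)OC[CH:3]=[O:5]` has its carbon C3 doubly bonded to O5. C3 also bears one hydrogen and a methylene group, and that methylene group is joined through an ether oxygen to an isopropyl group. Two bonds must form: C8-C3, joining the methyl-bearing carbon to the aldehyde carbon, and C1-O5, joining the central ketene carbon to the aldehyde oxygen. C8-C1 drops to a single bond, and C3-O5 drops to a single bond. The product `CC(C)OC[C@@H:3]1[O:5][C:1](=O)[C@@H:8]1C` holds a four-membered ring of three carbons and one oxygen. C1 keeps its oxygen as a carbonyl group outside the ring, C8 keeps its methyl group and C3 keeps the isopropoxymethyl chain. C8-C3 is a ring bond, so the methyl group and the chain sit on adjacent ring atoms.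

From the structures one would expect the central carbon C1 to be strongly electrophilic. The forecaster reasoned that a lone pair of O5 would attack C1 first, so that C1-O5 should change before C8-C3. That attack should build up charge separation, with positive charge at C3 and negative charge spread as an enolate over the ketene part. The forecaster argued that this charge separation would be poorly stabilised and that it would set the height of the barrier. The forecaster pictured C8-C3 closing in one continuous descent after C1-O5, with no intermediate between them. It concluded that the charge-separated form would have no minimum of its own, so the path should run in one stage. The forecaster judged that one bond would be far advanced at the transition state and that the other would have barely begun, so the transition state should be central overall.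

Following the reaction along its path calls for a common footing for energies and bonds. The level is B3LYP-D3(BJ)/def2-SVP in the gas phase and the energies are given in electronic energy, unless something else is named; a barrier is counted from the complex of the two partners. The bond orders are of Wiberg's kind, in the IAO basis and the charges are IAO charges. The atoms to watch are the two pairs that must bond, C8 with C3 and C1 with O5. 25% into the stretch of the path in which the bonds change, the electronic energy at B3LYP-D3(BJ)/def2-SVP in the gas phase stands at 24.0 kcal/mol above the complex of the two partners; C8-C3 is 2.41 Å long (bond order 0.21), C1-O5 is 1.85 Å long (0.34).

Where does the transition state lie? The transition state lies at 31% of the stretch of the path in which the bonds change. The blind forecast that the transition state would be central does not hold: judged by how far the bond changes have come, the transition state is early.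

How high is this saddle point? The climb to it comes out as a 24.8 kcal/mol barrier in electronic energy above the complex of the two partners at B3LYP-D3(BJ)/def2-SVP in the gas phase. The same saddle point has a 27.1 kcal/mol barrier in electronic energy above the complex of the two partners at ωB97M-V/def2-TZVP//B3LYP-D3(BJ)/def2-SVP in the gas phase. The blind forecast of 24.0 kcal/mol for the barrier in electronic energy above the complex of the two partners at B3LYP-D3(BJ)/def2-SVP in the gas phase lies 0.8 kcal/mol under the calculated value and counts as a hit.

Do the two new bonds change together or one after the other? C1-O5 reaches half of its change at 34% of the stretch of the path in which the bonds change, and C8-C3 reaches half of its change at 42% of that stretch. The blind forecast that C1-O5 would change before C8-C3 along the path has the numbers leaning in its favour: they put C1-O5 ahead, though not by enough on every measure for a firm call.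

Past the saddle point, the same two pairs of atoms are the ones to read again. 74% into the stretch of the path in which the bonds change, the electronic energy at B3LYP-D3(BJ)/def2-SVP in the gas phase stands at 3.3 kcal/mol above the complex of the two partners; C8-C3 is 1.77 Å long (bond order 0.84), C1-O5 is 1.40 Å long (0.93).

What remains is the shape of the whole path. The blind forecast that the path would run in one stage holds: the path has a single stage.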